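`[H]/[N:4]=[C:9](\[CH:6]=[C:8](N)N)[NH:7]C`

N7-C8 forms and N7-C9 breaks in this step: `[H]/[N:4]=[C:9](\[CH:6]=[C:8](N)N)[NH:7]C>>C[NH:7][C:8](N)(N)[CH:6]=[C:9]=[NH:4]`. Steps of two public data sets, computed anew, with the same pattern of forming, breaking and order-changing bonds between the same elements make up its class. Note to self, start with the reactant. It is an open-chain amidine, and C9 is its central carbon: double-bonded to N4, single-bonded to N7, single-bonded to C6. N4 bears one hydrogen. N7 bears one hydrogen and a methyl group, so the group on C9 is a methylamino group. C6 bears one hydrogen and is double-bonded to C8, and C8 carries two amino groups, so the third substituent on C9 is a diaminovinyl group. Now read the two sides of the arrow against each other. The methylamino group starts on C9 and ends on C8, and those two carbons are the ends of the three-atom chain C9, C6, C8. C8-C6 drops to a single bond and C9-C6 rises to a double bond. N4 is drawn double-bonded to C9 on both sides, with its one hydrogen on both sides. The hydrogens on C6 and N7 also stay where they are, so this is a shift of a nitrogen group between carbons and a hydrogen changes place nowhere. At the saddle point N7, C8, C6 and C9 form a four-membered ring, and N4 lies outside that ring. The product is a ketenimine: C9 now bears just its two double bonds, to C6 and to N4, and C8 is a saturated carbon carrying three nitrogens. Barriers from the minimum at the reactant end of the path, in electronic energy, in the gas phase, on geometries optimised at B3LYP-D3(BJ)/def2-SVP. Between M06-2X/def2-TZVP and ωB97M-V/def2-TZVP this step's barrier moves by -1.3 kcal/mol: from 57.4 kcal/mol to 56.1 kcal/mol. Of its class 181 steps are computed alike: for them that move has a median of -1.5 kcal/mol, and eight of ten lie between -2.2 kcal/mol and -0.9 kcal/mol: this step lies inside that span. The barrier at M06-2X/def2-TZVP with the class's median added came within 0.7 kcal/mol of the barrier at ωB97M-V/def2-TZVP in eight of ten or more of these steps: allow for as much on a next step of the class. On this step itself 57.4 kcal/mol with the median added gives 55.9 kcal/mol, 0.2 kcal/mol from the 56.1 kcal/mol at ωB97M-V/def2-TZVP: within that allowance; taken as it is, the barrier at M06-2X/def2-TZVP misses that at ωB97M-V/def2-TZVP by 1.3 kcal/mol; this step is one of the 181 steps counted.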